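`CO/[C:1](=[CH:2]/C)[O:8][B:9](C)C.C[CH:4]=[O:6]`

Methyl groups sit on C2 and C4, the two carbons at the reacting ends of `CO/[C:1](=[CH:2]/C)[O:8][B:9](C)C.C[CH:4]=[O:6]>>CO[C:1]([C@@H:2](C)[C@H:4](C)[O:6][B:9](C)C)=[O:8]`. As drawn, from left to right, this step is an aldol addition of a boron enolate to an aldehyde over a ring of six in which boron passes from the enolate's oxygen to the aldehyde's. The left side holds two molecules. The enolate is `CO/[C:1](=[CH:2]/C)[O:8][B:9](C)C`: C1 bears a methoxy group and O8, and O8 bears B9, a boron atom with two methyl groups. Across the carbon-carbon double bond of the enolate, the methyl group on C2 lies trans to the methoxy group and cis to O8. Each of C2 and C4 also bears one hydrogen. The aldehyde is acetaldehyde, `C[CH:4]=[O:6]`, with O6 double-bonded to C4. The right side holds one molecule, `CO[C:1]([C@@H:2](C)[C@H:4](C)[O:6][B:9](C)C)=[O:8]`, a methyl ester with the boron-bearing oxygen O6 on C4, two carbons along from the ester carbon C1. Two bonds are new on this side: C2-C4 forms between the enolate's carbon and the aldehyde's carbon, and B9-O6 forms between boron and the aldehyde's oxygen. One bond is gone: O8-B9 breaks. C2-C1 drops to a single bond, C1-O8 rises to a double bond, and O6-C4 drops to a single bond. O8 is the carbonyl oxygen of the ester. C2 and C4 are neighbouring stereocentres in the product, each with its configuration drawn. Each reaction energy is the difference between the separate, relaxed molecules of the two sides: what the product side has, less what the reactant side has; geometries, harmonic frequencies and energies are all computed at B3LYP-D3(BJ)/def2-SVP in the gas phase; throughout this class two molecules become one; 298.15 K, every species an ideal gas at 1 atm; the entropy term means minus the temperature times the entropy of the product side less that of the reactant side, so lost entropy shows as a plus. The electronic reaction energy of this step, -44.4 kcal/mol, becomes -27.6 kcal/mol in free energy: the correction amounts to +16.8 kcal/mol. Two molecules end as one, so free motion has turned into vibration: the entropy term alone comes to +13.2 kcal/mol; beside the entropy term stands +3.6 kcal/mol of zero-point energy and thermal enthalpy. Across all classes, over 30,148 computed steps in which two molecules become one (none larger than 28 non-hydrogen atoms), the median correction is +18.1 kcal/mol, four in five from +16.0 kcal/mol to +19.8 kcal/mol; for a similar step of a class not counted here the rule by the count of molecules says: add 18.1 kcal/mol to its electronic reaction energy; margin 2.1 kcal/mol. The margin is too narrow for some kinds of joining, though, whose correction is only about 15 kcal/mol. The 70 steps counted for this class have their median correction at +16.3 kcal/mol, and four in five of the corrections lie between +15.0 kcal/mol and +16.9 kcal/mol; this step's own correction lies inside that range. The reaction energy in free energy of a further step of this class is estimated as its electronic reaction energy plus 16.3 kcal/mol, the margin being 1.3 kcal/mol, that range's farthest reach from its median, which covers at least four in five of the counted steps; it is the correction's spread that the margin measures: how accurate the reaction energy is at this level is another matter. For this step the count of molecules alone leads to -26.3 kcal/mol, the calculation to -27.6 kcal/mol: a gap of 1.3 kcal/mol, inside the count's margin of 2.1 kcal/mol. The class's rule, worked likewise: -44.4 kcal/mol plus 16.3 kcal/mol gives -28.1 kcal/mol, and that lies 0.5 kcal/mol from the computed -27.6 kcal/mol, inside the class's margin of 1.3 kcal/mol; here the class's rule comes nearer.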